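Here is the step on our board, and we read it from the methyl end:

`Cc1ccc([C@@H]2O[C@@H]2[C:5](c2ccc3c(c2)CCCC3)=[O:2])cc1.[IrH+:7]<-1<-2<-3<-4<-5(<-[cH]6[cH-]4[cH]1[cH]3[cH]26)[O:3]CC[NH:4]5C>>Cc1ccc([C@@H]2O[C@@H]2[C@H:5](c2ccc3c(c2)CCCC3)[OH:2])cc1.[Ir+:7]1<-2<-3<-4<-5(<-[cH]6[cH]2[cH]5[cH-]4[cH]63)[O:3]CC[N:4]1C`

We begin at the methyl group, cross the benzene ring to the epoxide, and step from its carbon to the ketone carbon C5, which holds O2 and a tetralin ring system. In the partner molecule we start at the methyl on N4, which also holds H4, and follow the ethylene bridge to O3; N4, O3 and the hydride H7 all sit on Ir7. In the starting complex Ir7 bears cyclopentadienyl and an amino alkoxide. The whole is neutral, as the charges drawn on the metal and on its ring cancel. What happens here is the reduction of a carbonyl group by an iridium hydride and the amine bound beside it. In the drawing C5-H7 and O2-H4 form, and Ir7-H7 and N4-H4 break. Energies and geometries are those of OrbMol v2, a neural network potential. The two drawn molecules make up one complex at the start and at the end.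

The forecaster was given the drawing, the kind of step, the method and a note on the starting form, and no number. The forecaster pictured a concerted transfer outside the coordination sphere of the metal, with O2 taking the proton H4 from N4 as C5 took the hydride H7 from Ir7. It reasoned that the ring ligand and the anionic oxygen O3 made the metal electron-rich and its hydride a strong donor, while the amine proton was only modestly acidic, so the hydride led and the proton lagged. It saw the epoxide beside C5 activating the ketone, with donation from the aryl group and the conjugation lost on reduction taking back part of that gain. From a hydrogen-bonded encounter minimum it therefore looked for a low barrier. For the end of the step, it weighed the gain from reducing the carbonyl against the cost of breaking the metal hydride, and it settled near thermoneutral, perhaps slightly uphill. It pictured C5-H7 still long at the saddle point and Ir7-H7 only moderately stretched.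

Now we put the calculation up beside that story. In the arrangement computed, the aromatic ring on C5 points away from the ring ligand of Ir7. What does the hydride do at the top of the climb? The hydride still bridges metal and carbon at the saddle point, nearer to carbon, while the proton is on the move. Ir7-H7 is 1.59 Å before the step and 1.96 Å in the transition state. On Ir7-H7 at the transition state the forecaster named 1.74 Å, which is 0.22 Å too short. C5-H7 passes from 1.20 Å in the transition structure to 1.10 Å after the step. For C5-H7 at the transition state the guess was 1.52 Å, 0.32 Å too long. The angle Ir7-H7-C5 measures 152° in the transition state.

Next we follow the proton on its way from N4 to O2. N4-H4 is 1.02 Å before the step and 1.15 Å in the transition state. After the step O2-H4 comes to 0.97 Å. No length is given for O2-H4 at the transition state, where the method is less sure. The angle N4-H4-O2 is 170° at the saddle point.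

The ketone and the chelate come next on the board. O2-C5 moves from 1.22 Å before the step to 1.33 Å in the transition structure and to 1.42 Å after the step. At the transition state Ir7-N4 is 2.09 Å; it is 2.14 Å before the step and 1.94 Å after the step. Before the step Ir7-O3 is 2.05 Å, at the saddle point 1.97 Å, after the step 1.96 Å.

OrbMol v2 was fitted to ωB97M-V/def2-TZVPD, and a small network taught at this level on similar steps corrected the electronic energies. With that in hand, we turn to the energies. The zero is the first minimum, in gas-phase electronic energy. We find an 18.6 kcal/mol barrier. Just one starting arrangement and conformer of the partners was followed. The guess for the barrier, 9.0 kcal/mol, ended up 9.6 kcal/mol too low. The step ends 4.7 kcal/mol above its start, and we write down 13.9 kcal/mol for the reverse step. The guess of 1.0 kcal/mol for end minus start lay 3.7 kcal/mol too low. The electronic energies contain no zero-point energy, while a hydrogen moves in this step. The remaining steps of the cycle were not calculated.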